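Start with the drawing: `F[C:6]([CH:3]=[CH2:5])=[CH2:7].FC(F)[CH:9]=[O:8]>>FC(F)[C@@H:9]1[CH2:5][CH:3]=[C:6](F)[CH2:7][O:8]1`. The diene `[CH2:5]=[CH:3][C:6](=[CH2:7])F` carries a fluorine on C6, an inner carbon that sits next to C7, one of its two ends. The other end is C5. The aldehyde `[O:8]=[CH:9]C(F)F` carries a difluoromethyl group on C9, its carbonyl carbon. Which bonds must form? C5-C9 forms and C7-O8 forms. The product ring holds six atoms: C9, C5, C3, C6, C7 and O8. In the same step C9-O8 drops to a single bond, C5-C3 drops to a single bond, C6-C7 drops to a single bond, and C3-C6 rises to a double bond.

Now make the one change. You keep the diene and swap the aldehyde for `[O:8]=[CH:9]c1ccccc1Cl`, with a 2-chlorophenyl group on C9. So the change sits right on an atom that forms a new bond.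

What would you expect from the structures alone? The forecaster reasoned that the barrier would hang mainly on how electrophilic C9 would be. The forecaster expected the difluoromethyl group to pull density inductively from C9 with no conjugation to the carbonyl. The forecaster thought that this would lower the empty orbital and keep it concentrated on C9. The 2-chlorophenyl ring should withdraw only weakly and should conjugate with the carbonyl. The forecaster argued that this conjugation would spread the empty orbital away from C9. The forecaster concluded that the difluoromethyl member should have the lower barrier, and it guessed a figure for the gap.

Energies are given in electronic energy at ωB97M-V/def2-TZVP//B3LYP-D3(BJ)/def2-SVP in the gas phase and a barrier is counted from the separated molecules, unless something else is named. The blind forecast that the difluoromethyl member would have the lower barrier holds: the barrier in electronic energy above the separated molecules at ωB97M-V/def2-TZVP//B3LYP-D3(BJ)/def2-SVP in the gas phase for the difluoromethyl member, 23.2 kcal/mol, is lower than that for the 2-chlorophenyl member, 26.9 kcal/mol. On the size of the gap, the blind forecast of 4.0 kcal/mol for the gap by which the difluoromethyl member would lie below the other, both barriers taken in electronic energy above the separated molecules at ωB97M-V/def2-TZVP//B3LYP-D3(BJ)/def2-SVP in the gas phase, came out 0.3 kcal/mol too large, which counts as a hit. In the calculation, the barrier in electronic energy above the separated molecules at ωB97M-V/def2-TZVP//B3LYP-D3(BJ)/def2-SVP in the gas phase of the difluoromethyl member lies 3.7 kcal/mol below that of the 2-chlorophenyl member.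

Now look at each transition state. The group stands on C9. The bond to ask about next is C5-C9. C5-C9 at the transition state of the 2-chlorophenyl member, 2.07 Å, is longer than that bond at the transition state of the difluoromethyl member, 1.99 Å. And at the other end of the carbonyl? C7-O8 at the transition state of the 2-chlorophenyl member, 1.96 Å, is shorter than that bond at the transition state of the difluoromethyl member, 2.11 Å.

How far have the forming bonds come? The bond orders are of Wiberg's kind, in the IAO basis, at B3LYP-D3(BJ)/def2-SVP. The mean share of their change in bond order that the two forming bonds have made at the transition state of the 2-chlorophenyl member, 45%, and that at the transition state of the difluoromethyl member, 41%, are about the same. Inside the difluoromethyl member, at the transition state of the difluoromethyl member, C5-C9 is further along than C7-O8. How evenly do the two bonds change? The synchronicity at the transition state of the difluoromethyl member, 0.81, is smaller than that at the transition state of the 2-chlorophenyl member, 0.96. Where on the path do you find the two saddle points? The transition state is central in both members.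

Where does the step end? The reaction energy in electronic energy between the separate, relaxed molecules of the two sides at ωB97M-V/def2-TZVP//B3LYP-D3(BJ)/def2-SVP in the gas phase for the 2-chlorophenyl member, -25.1 kcal/mol, is higher than that for the difluoromethyl member, -32.2 kcal/mol.

And what do you see at the level of the geometries? The barrier in electronic energy above the separated molecules at B3LYP-D3(BJ)/def2-SVP in the gas phase for the difluoromethyl member, 17.2 kcal/mol, is lower than that for the 2-chlorophenyl member, 21.3 kcal/mol.

Does the C7-O8 distance at the transition state go along with the barrier here?

In this pair the lower barrier in electronic energy above the separated molecules at ωB97M-V/def2-TZVP//B3LYP-D3(BJ)/def2-SVP in the gas phase goes with the longer C7-O8 distance at the transition state.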